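`CO[C@H:2]1[C:7](=O)[CH:1]=[C:8]1c1cccc([N+](=O)[O-])c1`

C7-C2 breaks: that is the one bond to go, and no new connection between separate atoms appears anywhere in this step. Three neighbouring bonds change in the same step: C7-C1 rises to a double bond, C8-C2 rises to a double bond, and C1-C8 drops to a single bond. The whole reaction, with labels on the reacting atoms: `CO[C@H:2]1[C:7](=O)[CH:1]=[C:8]1c1cccc([N+](=O)[O-])c1>>CO/[CH:2]=[C:8](\c1cccc([N+](=O)[O-])c1)[CH:1]=[C:7]=O`. Nothing leaves and nothing joins, so reactant and product are isomers.

The starting material is `CO[C@H:2]1[C:7](=O)[CH:1]=[C:8]1c1cccc([N+](=O)[O-])c1`, a ketone whose carbonyl carbon sits in a four-membered all-carbon ring. Going round that ring by label: C2 is a saturated stereocentre carrying a methoxy group and one hydrogen, bonded to C7 and to C8. C7 is the carbonyl carbon and joins on to C1. C1 carries one hydrogen and is doubly bonded to C8. C8 holds the aryl group, a phenyl ring with a nitro group meta to the point of attachment, and its remaining ring bond goes back to C2.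

The product is `CO/[CH:2]=[C:8](/[CH:1]=[C:7]=O)c1cccc([N+](=O)[O-])c1`, an open chain, with the aryl ring as the one ring left. Reading along it: the methoxy oxygen, then C2, C8, C1, C7, and the ketene oxygen at the end. C2 keeps its methoxy group and its hydrogen and is now an alkene carbon of an enol ether. C8 keeps the aryl group. C1 keeps its hydrogen and stands between C8 and C7. C7 keeps its oxygen and is the central carbon of the ketene unit. The stereocentre at C2 is gone, and the alkene at C2 and C8 is drawn with the methoxy group and the aryl group on the same side.

This reaction's class has a card, which rests on 45 reactions of our own computing; each is, as drawn, an electrocyclic ring opening of a cyclobutenone to a vinylketene, and has a path that joins its two ends; all of them are computed here along the path that forms the new stereogenic double bond in the (Z) form, start from a cyclobutenone with a group at position 4, and have an aryl or hetaryl group as their varied group; of this reaction the same holds, and the card was counted without it. At ωB97M-V/def2-TZVP//B3LYP-D3(BJ)/def2-SVP in the gas phase, all energies are electronic; a barrier counts from the minimum at the reactant end of the path. The card's median barrier, 26.0 kcal/mol, serves as the estimate for this reaction; eight of ten of the card's barriers lie between 21.7 kcal/mol and 32.7 kcal/mol. As an estimate for a member left out, the median of the others has a mean absolute error of 3.2 kcal/mol; for 42% of the members it lies within two kcal/mol. This reaction's barrier from the calculation itself is 24.9 kcal/mol. Against the card's middle eight tenths this barrier lies inside the span. The estimate came out 1.1 kcal/mol too high, a miss smaller than the card's mean error of 3.2 kcal/mol. At the saddle point, C7-C2 measures 2.09 Å to 2.17 Å in eight of ten of the card's reactions; the estimate, their median, is 2.13 Å, the calculated length 2.08 Å, 0.05 Å apart. The saddle point is central, judged by how far the bond changes have come.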